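`COC[C:7](=[CH2:4])[CH2:9][O:6][C:1](SC)=[S:5]>>COC[C:7]([CH2:4][S:5][C:1](SC)=[O:6])=[CH2:9]`

`CS[C:1]([O:6][CH2:9][C:7](c1ccc([N+](=O)[O-])cc1)=[CH2:4])=[S:5]>>CS[C:1](=[O:6])[S:5][CH2:4][C:7](c1ccc([N+](=O)[O-])cc1)=[CH2:9]`

As drawn, from left to right, either reaction is a [3,3] rearrangement of an O-allylic thiono compound to the S-allylic thiolo compound, drawn as one step.

One change between the two structures: the group on C7, a methoxymethyl group in the methoxymethyl member and a 4-nitrophenyl group in the 4-nitrophenyl member. Everything else in the two drawings is shared. Reactant side: C1 is a thiocarbonyl carbon, with a double bond to S5, a single bond to O6 and a methylsulfanyl group as its third substituent. O6 is bonded to the methylene carbon C9, C9 is bonded to C7, and C7 has a double bond to the terminal methylene carbon C4.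

Bond changes, the same in both: S5-C4 forms and O6-C9 breaks. C1-O6 rises to a double bond, S5-C1 drops to a single bond, C9-C7 rises to a double bond, and C7-C4 drops to a single bond. Count along S5, C1, O6, C9, C7 and C4 and you have the ring of six atoms that the reacting atoms form at the transition state.

The varied group sits on C7, inside that ring. C7 is in neither S5-C4 nor O6-C9, and it is the direct neighbour of both C4 and C9. In the methoxymethyl member, a methylene carbon links C7 to the methoxy oxygen. In the 4-nitrophenyl member, a carbon of the benzene ring is bonded to C7, and the nitro group stands para to it.

Product side: C1 is now a carbonyl carbon, double-bonded to O6 and single-bonded to S5 and the methylsulfanyl group. S5 is bonded to C4, C4 to C7, and C7 has a double bond to C9, now the terminal methylene carbon. The varied group is still on C7.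

The barriers are told in electronic energy, in the gas phase; for either member a barrier is the height above the reactant at its lowest located minimum; no structure is optimised anew for either level: the geometries are those of B3LYP-D3(BJ)/def2-SVP; no lower barrier is named where the two lie within 1.0 kcal/mol. The members are compared by their boat transition states, and the chair ones are left out.

The barriers at B3LYP/def2-SVP are 26.9 kcal/mol for the methoxymethyl member and 25.1 kcal/mol for the 4-nitrophenyl member: the 4-nitrophenyl member has the lower one, by 1.8 kcal/mol.

For the methoxymethyl member the barrier at B3LYP-D3(BJ)/def2-SVP is 26.7 kcal/mol, for the 4-nitrophenyl member it is 23.8 kcal/mol; the 4-nitrophenyl member's is the lower by 2.9 kcal/mol.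

Set against B3LYP/def2-SVP, B3LYP-D3(BJ)/def2-SVP moves the methoxymethyl member's barrier by -0.2 kcal/mol and the 4-nitrophenyl member's by -1.3 kcal/mol; the gap between the two, counted as the 4-nitrophenyl member's barrier less the methoxymethyl member's, changes from -1.8 kcal/mol to -2.9 kcal/mol, by 1.1 kcal/mol.

Over 143 counted pairs, made of 121 reactions of this class, the same change of level moves a barrier by 2.5 kcal/mol in the median and a pair's gap by 0.8 kcal/mol, sizes without sign; eight of ten gaps move by 1.6 kcal/mol or less; 77 of the pairs have a gap that is called at B3LYP/def2-SVP: at B3LYP-D3(BJ)/def2-SVP the order is kept in 55 of these, turned round in 3 and too close to call in 19; this pair is among those counted.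

As for a further pair of this class, take the gap at B3LYP/def2-SVP as the estimate of the gap at B3LYP-D3(BJ)/def2-SVP, usually to within 1.6 kcal/mol; a barrier by itself moves by 2.5 kcal/mol in the median, at least twice as far as a gap (0.8 kcal/mol); these numbers leave aside how near either level comes to the truth.

Worked on this pair: a move of 1.1 kcal/mol, within the 1.6 kcal/mol that eight of ten keep; the 4-nitrophenyl member has the lower barrier at B3LYP/def2-SVP and at B3LYP-D3(BJ)/def2-SVP alike: the order holds.

How often such an estimate holds was counted on some computed cases of the class; for further cases it may hold less often.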